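I start at the reactant end of the path, with the anion `O=C([O-])c1noc2ccc(-c3cc(F)cc(F)c3)cc12`. The step as drawn runs `Fc1cc(F)cc(-c2cc[c:2]3c(c2)[c:6]([C:4](=[O:8])[O-:9])[n:7][o:10]3)c1>>[O:8]=[C:4]=[O:9].Fc1cc(F)cc(-c2cc[c:2]([O-:10])c([C:6]#[N:7])c2)c1`. The step drawn here, read from left to right, is a Kemp decarboxylation, in which a 1,2-benzisoxazole-3-carboxylate loses carbon dioxide as the N-O bond breaks, drawn as one step.

I read the reactant atom by atom. C6 is a ring carbon. It carries the carboxylate group, whose carbon is C4, with O8 and O9 on it. The formal negative charge sits on O9. N7 is bonded to C6, O10 is bonded to N7, and O10 is also bonded to C2. With one unlabelled fusion carbon, these atoms make a five-membered ring. That ring is fused to a benzene ring through C2 and the fusion carbon. The benzene ring also bears a phenyl ring with two fluorine atoms, and no atom of that group carries a label.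

Now the right side. I see carbon dioxide, `[O:8]=[C:4]=[O:9]`, made of C4, O8 and O9. I also see the anion `[N:7]#[C:6]c1cc(-c2cc(F)cc(F)c2)cc[c:2]1[O-:10]`, where C6 and N7 are a cyano group and O10 sits on C2 with the negative charge. So two bonds break: C4-C6 and N7-O10. C4 parts from C6, and O10 parts from N7. O9-C4 rises to a double bond. C6-N7 ends as the triple bond of the cyano group. The five-membered ring opens. I commit to that bookkeeping and move on to the path.

Energies and bond orders need a footing. Unless something else is named, barriers are counted from the minimum at the reactant end of the path and given in electronic energy, in a conductor-like polarizable continuum model of acetonitrile, at B3LYP-D3(BJ)/ma-def2-SVP (with p functions on hydrogen); the geometries were optimised in that medium too. By bond order is meant the Wiberg bond order in the IAO basis, by charge the IAO charge.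

I go to C4-C6 and N7-O10 at the opening point of the stretch. The point at 1% of the stretch of the path in which the bonds change has an electronic energy at B3LYP-D3(BJ)/ma-def2-SVP (with p functions on hydrogen) in a conductor-like polarizable continuum model of acetonitrile of 3.8 kcal/mol above the minimum at the reactant end of the path, with 1.55 Å for C4-C6 (bond order 0.87), 1.47 Å for N7-O10 (0.97).

Where does the transition state lie? The transition state comes at 54% of the stretch of the path in which the bonds change.

How high is it? In the calculation the climb comes out as a 19.7 kcal/mol barrier in electronic energy above the minimum at the reactant end of the path at B3LYP-D3(BJ)/ma-def2-SVP (with p functions on hydrogen) in a conductor-like polarizable continuum model of acetonitrile. Beside it stands a 27.7 kcal/mol barrier in electronic energy above the minimum at the reactant end of the path at ωB97M-V/def2-TZVP//B3LYP-D3(BJ)/ma-def2-SVP (with p functions on hydrogen) in a conductor-like polarizable continuum model of acetonitrile.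

Do C4-C6 and N7-O10 break together, or one after the other? Along the path C4-C6 lags behind N7-O10. The path runs in one stage.

Is the transition state early, central or late? At the transition state the two breaking bonds stand, on average, at 55% of their change in bond order; under 40% counts as early and over 60% as late, so it is central; the per cent of the stretch measures something else, the place on the way.

Now I return to C4-C6 and N7-O10 once again. The point at 74% of the stretch of the path in which the bonds change has an electronic energy at B3LYP-D3(BJ)/ma-def2-SVP (with p functions on hydrogen) in a conductor-like polarizable continuum model of acetonitrile of 15.3 kcal/mol above the minimum at the reactant end of the path, with 2.01 Å for C4-C6 (bond order 0.25), 2.30 Å for N7-O10 (0.15).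

From the point at 74% of that stretch the energy has 41.7 kcal/mol yet to fall to the minimum at the product end of the path. The computed step has a reaction energy of -26.4 kcal/mol in electronic energy between the minima at the two ends of the path at B3LYP-D3(BJ)/ma-def2-SVP (with p functions on hydrogen) in a conductor-like polarizable continuum model of acetonitrile.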